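`C[C@@H:3]1[CH2:7][C:8](c2c(F)c(F)c(F)c(F)c2F)=[N:1]1>>C/[CH:3]=[N:1]/[C:8](c1c(F)c(F)c(F)c(F)c1F)=[CH2:7]`

`CCOC(=O)[C:8]1=[N:1][C@@H:3](C)[CH2:7]1>>CCOC(=O)[C:8](/[N:1]=[CH:3]/C)=[CH2:7]`

Taken from left to right as drawn, the one reaction is a four-electron ring opening of a 1-azetine and so is the other.

The single change between the two structures is the group on C8. In the pentafluorophenyl member it's a benzene ring carrying five fluorines, attached to C8 through its one carbon without fluorine. In the ethoxycarbonyl member it's an ethyl ester, attached to C8 through its carbonyl carbon.

Left-hand side, both members: a four-membered ring of three carbons and one nitrogen. Round that ring: N1 is double-bonded to C8, C8 is single-bonded to the methylene carbon C7, C7 is single-bonded to C3, and C3, which bears a methyl group and a hydrogen, closes back onto N1 by a single bond.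

Right-hand side, both members: no ring, just an open chain with C3 and its methyl group at one end and C7 as a terminal methylene at the other.

Bond changes, the same in both members: C7-C3 breaks. N1-C3 rises to a double bond. C7-C8 rises to a double bond. C8-N1 drops to a single bond.

Where the group sits: on C8 on both sides, a ring atom on the left and a chain atom between N1 and C7 on the right. So it is directly on an atom whose bonds change. C8 is no end of the broken bond, but C7, its neighbour, is.

Right-hand side less left-hand side, taken between the reactant and the product, each at its lowest located minimum: that is either member's reaction energy; structures are not part of the comparison: reactants and products are those optimised at B3LYP-D3(BJ)/def2-SVP for both levels; gas phase and electronic energy are common to the four reaction energies; which member has the lower, that is the more negative, reaction energy is said only for differences above 1.0 kcal/mol.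

At B3LYP-D3(BJ)/def2-SVP the reaction energy of the pentafluorophenyl member is -5.0 kcal/mol and that of the ethoxycarbonyl member -9.7 kcal/mol; the difference comes to 4.7 kcal/mol, and the lower value belongs to the ethoxycarbonyl member.

For the reaction energy at ωB97M-V/def2-TZVP the calculation returns -2.2 kcal/mol for the pentafluorophenyl member and -4.9 kcal/mol for the ethoxycarbonyl member, so that the ethoxycarbonyl member lies 2.7 kcal/mol lower.

Subtracting the pentafluorophenyl member's reaction energy from the ethoxycarbonyl member's gives the energy of a formal exchange: the ethoxycarbonyl member's reaction forwards, the pentafluorophenyl member's backwards.

Putting ωB97M-V/def2-TZVP in place of B3LYP-D3(BJ)/def2-SVP shifts the pentafluorophenyl member's reaction energy by +2.8 kcal/mol and the ethoxycarbonyl member's by +4.8 kcal/mol; the difference reads -4.7 kcal/mol at B3LYP-D3(BJ)/def2-SVP and -2.7 kcal/mol at ωB97M-V/def2-TZVP and so changes by 2.0 kcal/mol.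

Within the class (399 counted pairs from 336 reactions), by size, reaction energies shift by 5.2 kcal/mol in the median and differences change by 0.8 kcal/mol; eight in ten differences change by no more than 1.6 kcal/mol; a lower member can be named at B3LYP-D3(BJ)/def2-SVP in 308 pairs: at ωB97M-V/def2-TZVP the same member is lower in 261, the other in none, and the call is too close in 47; this pair is part of that count.

For a pair of the class that was not counted, the difference at B3LYP-D3(BJ)/def2-SVP is kept as the estimate at ωB97M-V/def2-TZVP, with 1.6 kcal/mol either way covering eight cases out of ten; the lower member stays the lower in 261 of 308 pairs that can be ranked; one reaction energy alone shifts by 5.2 kcal/mol in the median, at least double the 0.8 kcal/mol of a difference; what is measured is the change of level, not the error of either level.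

Held against that rule, this pair's difference changes by 2.0 kcal/mol, outside the rule's 1.6 kcal/mol; and the ethoxycarbonyl member keeps the lower reaction energy from B3LYP-D3(BJ)/def2-SVP to ωB97M-V/def2-TZVP.

How often such an estimate holds was counted on some computed cases of the class; for further cases it may hold less often.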